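Which groups sit on the reacting atoms of `CN(C)C(=O)[C@@H:7]([CH3:6])[S@@:8](C)=[O:5]>>CN(C)C(=O)[CH:7]=[CH2:6].C[S:8][OH:5]`? C7 bears one hydrogen, the carbonyl carbon of a dimethylamide group, C6 and S8. C6 is the carbon of a methyl group, and H6 is one of its three hydrogens. S8 is a sulfoxide sulfur: it bears a methyl group of its own and O5, drawn with a double bond to sulfur. S8 and C7 are both drawn as stereocentres.

The step drawn here, read from left to right, is a sulfoxide syn elimination.

What stands on each side? The left side holds the one molecule `[CH3:6][C@H:7](C(=O)N(C)C)[S@@:8](C)=[O:5]`, a sulfoxide joined through S8 to the carbon next to the amide carbonyl. The right side holds two molecules. One is `CN(C)C(=O)[CH:7]=[CH2:6]`, an acrylamide with two methyl groups on nitrogen, in which C7 bears the dimethylamide group and a single hydrogen, and C6 is a methylene end. The other is `C[S:8][OH:5]`, a sulfenic acid in which S8 bears its methyl group and O5, and O5 bears the former H6.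

Which bonds are gone and which are new? H6-C6 breaks, H6 passes to O5, and H6-O5 forms. C7-S8 breaks in the same step. C6-C7 rises to a double bond, and S8-O5 drops to a single bond.

The energies are electronic, in the gas phase; only the level of the energy changes: the geometries are those of B3LYP-D3(BJ)/def2-SVP; reaction energies are differences between the separate, relaxed molecules of the two sides.

At B3LYP/def2-SVP this step's reaction energy is 8.6 kcal/mol; at B3LYP-D3(BJ)/def2-SVP it is 17.1 kcal/mol; that is a shift of +8.5 kcal/mol.

Within the class, over 87 counted steps, the median shift is +7.5 kcal/mol, with eight of ten between +6.2 kcal/mol and +11.4 kcal/mol; this step, one of those counted, lies inside that span.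

With a further step of this class in hand, the reaction energy at B3LYP-D3(BJ)/def2-SVP is estimated as the one at B3LYP/def2-SVP plus 7.5 kcal/mol, give or take 3.9 kcal/mol, as far as that span reaches from the median; that margin is on the change of level alone.

Worked on this step, 8.6 kcal/mol plus 7.5 kcal/mol makes 16.1 kcal/mol, where B3LYP-D3(BJ)/def2-SVP gives 17.1 kcal/mol; the difference, 1.0 kcal/mol, is inside the margin.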